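On seeing `[H]/[C-:1]=[NH+:8]/C1(C)NC1[CH3:9]`, the forecaster thought of a divalent carbon about to insert into a bond between carbon and hydrogen. C1 carries one hydrogen and is joined to N8, which bears a hydrogen of its own and a formal positive charge, while C1 is drawn with the negative one. N8 hangs on the quaternary carbon of a three-membered ring of two carbons and one nitrogen. The neighbouring ring carbon carries the methyl group C9, and H9 is one of its hydrogens.

What has to happen can be read off the product `CC12NC1[CH2:9][CH2:1][NH:8]2`. The bond C9-H9 breaks. The bond C1-H9 forms. The bond C1-C9 forms as well, and with it a five-membered ring closes, made of C1, N8, the quaternary carbon, the neighbouring ring carbon and C9. The small ring is still there in the product, now fused to the new one.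

How high would the barrier be? The forecaster reasoned that the nitrogen next to C1 would feed its lone pair into the empty orbital there, so that C1 should be a weaker electrophile than an unstabilised carbene. It expected a higher cost from that. The forecaster argued that the methyl hydrogen should be hard to take, since no neighbouring group would weaken its bond. On the other side, the forecaster thought that the short tether would help, and that a strong release of energy should help too. Its number for the barrier was expected to balance these effects.

What would the saddle point look like? The forecaster pictured the filled orbital of the breaking bond leaning into the empty orbital at C1, so that hydrogen transfer should run in front. It expected the methyl bond to hydrogen to be stretched while the two carbons would still stand apart. The forecaster judged that the energy release should keep the geometry from being late, and it concluded that the transition state would be central.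

Now the calculation, beginning with geometry. In the reactant minimum the methyl bond is an ordinary one, with a C9-H9 distance of 1.10 Å at the reactant end of the path. The optimised saddle point has a C9-H9 distance of 1.55 Å at the transition state. For this stretch, the forecast of 1.30 Å for C9-H9 was 0.25 Å too short.

Where has the hydrogen gone? It is found close to the carbon that receives it, with a C1-H9 distance of 1.22 Å, against a C1-H9 distance of 1.10 Å at the product end of the path.

How close are the two carbons? The same structure shows a C1-C9 distance of 2.49 Å at the transition state, and the finished ring has a C1-C9 distance of 1.54 Å at the product end of the path. The blind forecast of 2.30 Å for C1-C9 at the transition state was 0.19 Å too short.

Lengths alone do not tell how much bonding is present, and for that a definition is needed: the charges are IAO charges and the bond orders are of Wiberg's kind, in the IAO basis, at B3LYP-D3(BJ)/def2-SVP. By this count C9-H9 has covered 69% of the way to its product bond order at the transition state, and C1-H9 has covered 69% of the way to its product bond order. For the ring-closing bond, C1-C9 has covered 41% of the way to its product bond order. Set side by side, the bond order of C1-C9 at the transition state, 0.41, is smaller than that of C1-H9, 0.65. The link from C1 to the nitrogen is found with a bond order of 1.43 for C1-N8 at the transition state. The analysis of the bond orders yields a synchronicity of 0.84 at the transition state, and along the path the bonds change in one stage.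

Do the charges shift along the way? The carbon that takes the hydrogen starts as C1 with a charge of -0.30 e at the reactant end of the path and appears as C1 with a charge of -0.24 e at the transition state. The methyl carbon starts as C9 with a charge of -0.39 e at the reactant end of the path and appears as C9 with a charge of -0.43 e at the transition state.

Where along the path does the saddle point lie? The averaged measure says that on average the three forming and breaking bonds stand at 60% of their change in bond order. On that question of position, the blind forecast that the transition state would be central holds: the saddle point is central.

The energies remain, and they need a convention: barriers are counted from the minimum at the reactant end of the path; unless something else is named they are given in electronic energy, in the gas phase, at M06-2X/def2-TZVP//B3LYP-D3(BJ)/def2-SVP. Ring closure comes with a -50.3 kcal/mol reaction energy in electronic energy between the minima at the two ends of the path at M06-2X/def2-TZVP//B3LYP-D3(BJ)/def2-SVP in the gas phase. The climb to the saddle point is a barrier in electronic energy above the minimum at the reactant end of the path at M06-2X/def2-TZVP//B3LYP-D3(BJ)/def2-SVP in the gas phase that comes to 32.3 kcal/mol. As to its height, the blind forecast of 24.0 kcal/mol for the barrier in electronic energy above the minimum at the reactant end of the path at M06-2X/def2-TZVP//B3LYP-D3(BJ)/def2-SVP in the gas phase was 8.3 kcal/mol too low.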